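Two computed reactions make up this case, each drawn with labels on its reacting atoms: the first reaction is `C[CH2:3][CH3:11].[H]/N=c1\[n:4][cH:5]1>>[H]/N=C1\[N:4]([CH:3](C)[CH3:11])[CH2:5]1`, and the second reaction is `O[C:2](O)=[O:8].C[NH:10][CH2:9]C>>C[NH:10][C:2](O)(O)[O:8][CH2:9]C`.

The first reaction starts from propane and a small unsaturated ring. Propane is a plain saturated chain. Its central carbon, C3, carries H3 among its hydrogens, and one of its two methyl carbons, C11, carries H11. The ring partner holds three ring atoms: the nitrogen N4, the carbon C5 with its one hydrogen, and a further carbon that bears an imino group outside the ring, whose nitrogen carries a hydrogen of its own. Reading the drawing from left to right, three bonds form and two break. C3-H3 breaks and C11-H3 forms: H3 moves from the central carbon of propane to the neighbouring methyl carbon. C11-H11 breaks and C5-H11 forms: H11 passes from that methyl carbon to the ring carbon. C3-N4 forms, and this new bond puts the central carbon of propane on the ring nitrogen. C5-N4 drops to a single bond. The reacting atoms C3, H3, C11, H11, C5 and N4 form a ring of six atoms at the transition state. The product keeps its three-membered ring, now with single bonds alone inside it. The propane chain has become an isopropyl group on N4, C5 carries two hydrogens, and the imino group stands unchanged in the drawing. At the start of the drawing, hydrogens sit on all three carbons of propane, on C5 and on the imino nitrogen.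

Each barrier is counted from the separated molecules; all stand at ωB97M-V/def2-TZVP on geometries from B3LYP-D3(BJ)/def2-SVP in the gas phase. Zero-point and thermal terms come from a frequency calculation at B3LYP-D3(BJ)/def2-SVP, at 298.15 K. From electronic energy to free energy, the first reaction's barrier in kcal/mol reads 72.6 (electronic energy), 70.6 (zero-point energy added), 70.0 (enthalpy), 81.9 (free energy, harmonic, 1 atm), 80.3 (free energy, low modes after Grimme, 1 M).

The second reaction starts from carbonic acid and a secondary amine. Carbonic acid has a central carbon, C2, with two hydroxy groups and a double bond to O8. The amine has a nitrogen, N10, that carries a hydrogen, a methyl group and an ethyl group, the ethyl group being attached through its methylene carbon C9. Two bonds form here and one breaks. N10-C2 forms, joining the amine nitrogen to the acid carbon. C9-N10 breaks and C9-O8 forms: the ethyl group moves from nitrogen to oxygen. C2-O8 drops to a single bond. The reacting atoms C2, O8, C9 and N10 form a ring of four atoms at the transition state. The product is an open chain in which C2 carries four single bonds: two to the hydroxy groups, one to the ethoxy group through O8 and one to the methylamino group through N10. In this drawing, hydrogens sit on the methyl and ethyl carbons, on N10 and on the two hydroxy oxygens. Set next to the drawing of propane, this one shares two features: a new carbon-nitrogen bond appears, and a bond of the starting material ends as a single bond. The drawings part in what travels, hydrogens in one and an ethyl group in the other. Oxygen appears in the second reaction alone, and a ring is drawn in the first reaction alone.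

From electronic energy to free energy, the second reaction's barrier in kcal/mol reads 72.3 (electronic energy), 71.3 (zero-point energy added), 71.2 (enthalpy), 82.7 (free energy, harmonic, 1 atm), 81.3 (free energy, low modes after Grimme, 1 M).

Side by side in their drawings, in the first reaction a hydrogen is among the atoms whose bonds form or break, in the second reaction none is; both start from two molecules and end as one; the two are paired because their electronic barriers lie within 5.0 kcal/mol, their heavy atoms within three, they share no molecule and are not of one class. At 298.15 K a move of the standard state from 1 atm to 1 M takes 1.9 kcal/mol (RT ln 24.46) off both free-energy barriers: two molecules become one saddle point in each reaction. What is left of the last step once the standard state is set aside, +0.3 in the first reaction and +0.5 kcal/mol in the second, is the low modes' treatment after Grimme.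

The two barriers lie within 1.0 kcal/mol of each other at both ends of the series, in electronic energy and in free energy (low modes after Grimme, 1 M). Zero-point energy changes the first reaction's barrier less the second's by -1.0, the step to enthalpy by -0.5, the step to free energy by +0.4 and the last step by -0.2 kcal/mol: -1.3 kcal/mol in all, from +0.3 kcal/mol in electronic energy to -1.0 kcal/mol in free energy (low modes after Grimme, 1 M); a plus raises the first reaction's barrier against the second's. The largest of the four parts is that of zero-point energy; among pairs of this kind (a hydrogen at the changing bonds in one reaction alone; both from two molecules to one) chosen as this one is, computed alike, in which one step leads at all, it is that step in 57 of every 100. Zero-point energy shifts the first reaction's barrier by -2.0 and the second reaction's by -1.0 kcal/mol; the lower of the two steps is the first reaction's.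

C3-H3, which breaks, sits on the central carbon of propane as drawn, the carbon that carries N4 in the product. Counted off the drawings, the first reaction has ten bonds to hydrogen at its start and the second eleven. The first reaction has ten modes above 2,500 cm-1 in the two separate molecules and eight at the saddle point; the second has eleven and eleven; in both the first count equals the number of bonds to hydrogen atoms; the first reaction has two such modes fewer at its saddle point and two bonds to hydrogen that break, C3-H3 and C11-H11; the second reaction has none fewer and none that breaks. The modes above 2,500 cm-1 move the first reaction's barrier by -8.3 and the second's by +0.9 kcal/mol: the first reaction's part is the lower; all other modes together move the first's by +6.3 and the second's by -1.9 kcal/mol. The zero-point step is the lower where a hydrogen is among the atoms whose bonds form or break, as in 67 of 100 pairs of this kind; here every pair of the kind is counted, whichever step leads, and only the two zero-point steps are compared. The modes above 2,500 cm-1 are the stretches of the bonds to hydrogen; in the first reaction the two bonds to hydrogen that break have no such stretch at the saddle point, and these stretches' zero-point energy comes off the barrier; of the gap of 9.2 kcal/mol that the modes above 2,500 cm-1 put between the two zero-point steps, all other modes together close 8.2 kcal/mol again.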